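In `COC(OC)[C:4]1=[CH:9][C@H:2](C)[S:8](=O)(=O)[CH2:6]1>>COC(OC)[C:4](/[CH:9]=[CH:2]/C)=[CH2:6].O=[S:8]=O` I have two bonds to break, C2-S8 and C6-S8. I have no bond to make between atoms that start unbonded. That is my list of sigma changes, and I commit to it.

Now I read the reactant. It is a five-membered ring. I walk round it atom by atom. S8 carries two oxygens and is bonded to C2 and to C6. C2 bears a methyl group and one hydrogen, and it is a stereocentre. C9 bears one hydrogen and has a double bond to C4. C4 carries the dimethoxymethyl group and is bonded to C6. C6 is a methylene. Both breaking bonds sit on S8, one on each side of it. C2 and C6 are not neighbours: C9 and C4 lie between them.

Now the right-hand side. S8 leaves with both its oxygens as `O=S=O`. The four ring carbons remain as the diene `[CH2:6]=[C:4](/[CH:9]=[CH:2]/C)C(OC)OC`. The double bonds have to move as well. C2-C9 rises to a double bond. C4-C6 rises to a double bond. C9-C4 drops to a single bond. I also count what stays. No hydrogen moves. The methyl group stays on C2, and the dimethoxymethyl group stays whole on C4. C6 ends as a methylene end of the diene.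

As drawn, from left to right, this step is a cheletropic loss of sulfur dioxide from a 3-sulfolene to a diene.

I fix my terms now. Barriers are counted from the minimum at the reactant end of the path; unless something else is named they are given in electronic energy, in the gas phase, at B3LYP-D3(BJ)/def2-SVP. Bond orders are Wiberg bond orders in the IAO basis. The path has a single stage.

I keep my eye on S8 and its two bonds, C2-S8 and C6-S8. 24% into the stretch of the path in which the bonds change, the electronic energy at B3LYP-D3(BJ)/def2-SVP in the gas phase stands at 11.5 kcal/mol above the minimum at the reactant end of the path; C2-S8 is 2.07 Å long (bond order 0.58), C6-S8 is 1.88 Å long (0.69).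

Where does the transition state lie? The transition state lies at 54% of the stretch of the path in which the bonds change.

There I go back to S8, with C2 and C6 on either side of it. 54% into the stretch of the path in which the bonds change, the electronic energy at B3LYP-D3(BJ)/def2-SVP in the gas phase stands at 18.8 kcal/mol above the minimum at the reactant end of the path; C2-S8 is 2.43 Å long (bond order 0.29), C6-S8 is 2.15 Å long (0.44).

At 54% of that stretch the path is not yet at its end: the energy there lies 19.0 kcal/mol above the minimum at the product end of the path. The calculation gives a -0.2 kcal/mol reaction energy in electronic energy between the minima at the two ends of the path at B3LYP-D3(BJ)/def2-SVP in the gas phase.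

How far have the breaking bonds come at the transition state, by bond order? The two breaking bonds have made 52% of their change in bond order at the transition state, on average: by that measure (under 40% early, over 60% late) it is central; where it lies on the way, in per cent of the stretch, is another measure.

How high is the barrier on this path? I take from the calculation an 18.8 kcal/mol barrier in electronic energy above the minimum at the reactant end of the path at B3LYP-D3(BJ)/def2-SVP in the gas phase. Beside it stands a 32.0 kcal/mol barrier in electronic energy above the minimum at the reactant end of the path at ωB97M-V/def2-TZVP//B3LYP-D3(BJ)/def2-SVP in the gas phase. On the same geometries the more reliable ωB97M-V/def2-TZVP gives this step a reaction energy of +12.9 kcal/mol. In electronic energy the step is therefore uphill, not downhill.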